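Take this step as drawn: `[H]/[N:5]=[C:7](\N)[CH2:3][CH2:2][CH:6](C)C>>N[C:7]([NH2:5])=[CH2:3].C[C:6](C)=[CH2:2]`. What sits on the reacting atoms? The reactant, `[H]/[N:5]=[C:7](\N)[CH2:3][CH2:2][CH:6](C)C`, has at one end C7, a carbon that carries two nitrogens: N5, joined to C7 by a double bond and bearing one hydrogen of its own, and an amino group. C7 is also bonded to C3, a methylene carbon, and C3 to C2, a second methylene carbon. C2 is bonded to C6, and C6 carries two methyl groups and the hydrogen H6. So the chain runs from C7 through C3 and C2 to C6, and N5 and H6 stand at its two ends. By its class are meant the steps of two public data sets, computed anew, that share its pattern of bonds formed, broken and changed in order between the same elements.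

Which bonds change, then? Begin with H6: it leaves C6 and ends up on N5, so C6-H6 breaks and N5-H6 forms. What happens to the chain? C2-C3 breaks, and the one molecule comes apart into two. That makes one bond formed and two broken, and three other bonds change their order. On the side of C7, C7-C3 rises to a double bond and C7-N5 drops to a single bond, which gives `[CH2:3]=[C:7](N)[NH2:5]`, with two amino groups on C7. On the other side, C6-C2 rises to a double bond, which gives `[CH2:2]=[C:6](C)C`, with C2 as a methylene end. And at the saddle point? There the reacting atoms N5, C7, C3, C2, C6 and H6 form a ring of six atoms. The amino group on C7 and the two methyl groups on C6 stay in place as drawn.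

Both barriers are electronic energies in the gas phase, counted from the minimum at the reactant end of the path, on geometries from B3LYP-D3(BJ)/def2-SVP. Between M06-2X/def2-TZVP and ωB97M-V/def2-TZVP this step's barrier moves by +1.5 kcal/mol: from 61.9 kcal/mol to 63.4 kcal/mol. Its class, 41 steps computed alike, has a median of +1.7 kcal/mol for that change, with eight of ten from +0.6 kcal/mol to +2.3 kcal/mol: this step lies inside that span. For a next step of this class computed alike: add the class's median to the barrier at M06-2X/def2-TZVP and allow for 1.1 kcal/mol: in eight of ten or more of these steps the sum lay that near the barrier at ωB97M-V/def2-TZVP. This step's own sum, 63.6 kcal/mol, misses its barrier at ωB97M-V/def2-TZVP by 0.2 kcal/mol: within the allowance; taken as it is, the barrier at M06-2X/def2-TZVP misses that at ωB97M-V/def2-TZVP by 1.5 kcal/mol; this step is itself among the 41 steps counted.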